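`C=CC[N:4]=[N+:6]=[N-:9].COC(=O)C[C:1]#[CH:8]`

Two bonds have to be made in this step, N4-C8 and N9-C1, and the drawing is `C=CC[N:4]=[N+:6]=[N-:9].COC(=O)C[C:1]#[CH:8]>>C=CC[n:4]1[n:6][n:9][c:1](CC(=O)OC)[cH:8]1`. Neither exists in the reactants: N4 is the nitrogen that bears the allyl group, N9 is the terminal nitrogen of the same chain, C1 is the alkyne carbon that carries the ester side chain, and C8 is the alkyne carbon that carries hydrogen. As drawn, from left to right, this step is a 1,3-dipolar cycloaddition of an azide to an alkyne. No connection between atoms is severed as drawn. The triple bond C8-C1 and the double bond N6-N9 of the reactants both end up as ring bonds of the product. The product carries a five-membered ring of three nitrogens and two carbons.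

How high is the saddle point between these two ends? In which kind of energy is that height quoted, and from which starting point is it counted?

Throughout, read every energy as electronic energy at ωB97M-V/def2-TZVP on geometries from B3LYP-D3(BJ)/def2-SVP in the gas phase unless the sentence names something else, and every barrier as measured from the separated molecules. The step has a barrier above the separated molecules, in electronic energy at ωB97M-V/def2-TZVP//B3LYP-D3(BJ)/def2-SVP in the gas phase that comes to 19.4 kcal/mol. What becomes of that height as further terms are laid onto the bare electronic energy? Next in line stands a barrier above the separated molecules, in electronic energy with zero-point energy at ωB97M-V/def2-TZVP//B3LYP-D3(BJ)/def2-SVP in the gas phase that comes to 20.1 kcal/mol. The enthalpy of activation is the difference in heat content at constant pressure between the saddle point and the starting molecules, with the vibrational, rotational and translational terms included. The step shows a barrier above the separated molecules, in enthalpy at ωB97M-V/def2-TZVP//B3LYP-D3(BJ)/def2-SVP in the gas phase that comes to 19.7 kcal/mol. The free-energy scale carries a barrier above the separated molecules, in free energy (harmonic, 1 atm) at ωB97M-V/def2-TZVP//B3LYP-D3(BJ)/def2-SVP in the gas phase that comes to 32.2 kcal/mol. Treating the low modes differently gives a barrier above the separated molecules, in free energy (low modes after Grimme, 1 atm) at ωB97M-V/def2-TZVP//B3LYP-D3(BJ)/def2-SVP in the gas phase that comes to 33.3 kcal/mol. The standard state is the remaining choice in this series. With harmonic modes the molar standard state gives a barrier above the separated molecules, in free energy (harmonic, 1 M) at ωB97M-V/def2-TZVP//B3LYP-D3(BJ)/def2-SVP in the gas phase that comes to 30.3 kcal/mol. The treatment after Grimme at that standard state gives a barrier above the separated molecules, in free energy (low modes after Grimme, 1 M) at ωB97M-V/def2-TZVP//B3LYP-D3(BJ)/def2-SVP in the gas phase that comes to 31.4 kcal/mol.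

From where is the barrier counted? A second zero gives the step a barrier above the complex of the two partners, in electronic energy at ωB97M-V/def2-TZVP//B3LYP-D3(BJ)/def2-SVP in the gas phase that comes to 22.5 kcal/mol. Beside it stands a barrier above the complex of the two partners, in free energy (harmonic, 1 atm) at ωB97M-V/def2-TZVP//B3LYP-D3(BJ)/def2-SVP in the gas phase that comes to 25.4 kcal/mol. Next comes a barrier above the complex of the two partners, in free energy (low modes after Grimme, 1 atm) at ωB97M-V/def2-TZVP//B3LYP-D3(BJ)/def2-SVP in the gas phase that comes to 24.2 kcal/mol. The gap between the two zeros can also be read at the level of the geometries. Counted from the complex of the two partners the barrier in electronic energy at B3LYP-D3(BJ)/def2-SVP in the gas phase is 4.8 kcal/mol higher than counted from the separated molecules. One caution: in a basis of this size each partner borrows the other's basis functions once the two are close, which lowers the complex and the transition state by a few kcal/mol against the separated molecules (basis-set superposition).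

Where does the step lead? The path ends in the ring of the product. The step has a reaction energy of -71.9 kcal/mol between the minima at the two ends of the path, in electronic energy at B3LYP-D3(BJ)/def2-SVP in the gas phase. The path also shows a reaction energy of -73.3 kcal/mol between the minima at the two ends of the path, in electronic energy at ωB97M-V/def2-TZVP//B3LYP-D3(BJ)/def2-SVP in the gas phase.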